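What barrier does the step `FC(F)(F)[C:9]([CH:5]=[CH2:7])=[CH2:3].C[C:6](C(=O)C(F)(F)F)=[CH2:2]>>C[C@:6]1(C(=O)C(F)(F)F)[CH2:3][C:9](C(F)(F)F)=[CH:5][CH2:7][CH2:2]1` have, and what does its transition state look like?

The forecaster could see the structures and which bonds change, and it could see no number of the calculation. As drawn, from left to right, this step is a Diels-Alder reaction. Partner A is `[CH2:7]=[CH:5][C:9](=[CH2:3])C(F)(F)F`, which bears C3, C5, C7 and C9, and partner B is `[CH2:2]=[C:6](C)C(=O)C(F)(F)F`, which bears C2 and C6. In partner A, C9-C3 and C7-C5 are drawn as double bonds joined through the single bond C5-C9, and C9 carries the trifluoromethyl group. In partner B, the double bond C2-C6 has a methylene end at C2, and C6 carries a methyl group and a trifluoroacetyl group. Two bonds form, C7-C2 and C3-C6, and the product is a six-membered ring. C5-C9 rises to a double bond, while C9-C3, C7-C5 and C2-C6 each drop to a single bond. In the product C6 is bonded to four carbons.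

The forecaster reasoned that the trifluoroacetyl group would make C2 the most electrophilic carbon of partner B. It reasoned that the trifluoromethyl group on C9 would withdraw density from C3 more than from C7, which would leave C7 as the better nucleophilic end. The forecaster expected C7-C2 to form well ahead of C3-C6. It expected the substituents on C6 to hinder the approach of C3, and it expected that contact to stay long. The forecaster guessed a typical forming-bond length for C7-C2 and a longer one for C3-C6. The forecaster judged that the trifluoroacetyl group would activate partner B strongly and that the trifluoromethyl group would deactivate partner A. It expected the quaternary centre forming at C6 to add a further cost, and it concluded that these effects would roughly cancel the activation. The forecaster inferred its figure for the barrier from that balance. The forecaster concluded that one advanced bond and one barely begun would place the geometry roughly midway between reactants and product, so that the transition state would be central.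

The answer begins with the geometry of the saddle point. The optimised structure has C7-C2 measuring 2.07 Å at the transition state, and the forecast of 2.12 Å for C7-C2 is 0.05 Å longer than the calculated value and counts as a hit. The other forming bond appears as C3-C6 measuring 2.65 Å; the forecast of 2.52 Å for C3-C6 is 0.13 Å shorter than the calculated value and counts as a hit. For comparison, the finished ring has C7-C2 measuring 1.53 Å at the product end of the path and C3-C6 measuring 1.55 Å.

Energies are the next part of the answer. Unless something else is named, an energy here is an electronic energy at ωB97M-V/def2-TZVP on geometries from B3LYP-D3(BJ)/def2-SVP in the gas phase and a barrier is counted from the separated molecules. Reaching the saddle point deforms both molecules, and the calculation assigns an electronic distortion energy of partner A of 15.9 kcal/mol at B3LYP-D3(BJ)/def2-SVP in the gas phase. For the second molecule the figure is an electronic distortion energy of partner B of 11.7 kcal/mol at B3LYP-D3(BJ)/def2-SVP in the gas phase. Against these deformations stands an electronic interaction energy of -21.0 kcal/mol between the two distorted partners at the transition state at B3LYP-D3(BJ)/def2-SVP in the gas phase. Between the relaxed molecules on the two sides of the equation lies a -46.5 kcal/mol reaction energy between the separate, relaxed molecules of the two sides, in electronic energy at ωB97M-V/def2-TZVP//B3LYP-D3(BJ)/def2-SVP in the gas phase. Two barrier heights are available for the step. One is a barrier of 6.7 kcal/mol above the separated molecules, in electronic energy at B3LYP-D3(BJ)/def2-SVP in the gas phase. The other is a barrier of 15.1 kcal/mol above the separated molecules, in electronic energy at ωB97M-V/def2-TZVP//B3LYP-D3(BJ)/def2-SVP in the gas phase. The blind forecast of 19.0 kcal/mol for the barrier in electronic energy above the separated molecules at ωB97M-V/def2-TZVP//B3LYP-D3(BJ)/def2-SVP in the gas phase lies 3.9 kcal/mol over the calculated value.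

The last part of the question concerns the look of the transition state, and frontier orbitals and charges enter here. The gap from the HOMO of partner B to the LUMO of partner A at B3LYP-D3(BJ)/def2-SVP, 6.3 eV, is larger than the gap from the HOMO of partner A to the LUMO of partner B at B3LYP-D3(BJ)/def2-SVP, 4.7 eV. Charges are IAO charges and bond orders are Wiberg bond orders in the IAO basis, at B3LYP-D3(BJ)/def2-SVP. Partner A has given up 0.11 e of charge at the transition state, and partner B has taken up 0.11 e of charge at the transition state. The forming bonds reach a C7-C2 bond order of 0.45 at the transition state and a C3-C6 bond order of 0.18. Within partner A the bonds of the diene stand at a C9-C3 bond order of 1.59, a C7-C5 bond order of 1.46 and a C5-C9 bond order of 1.29. The double bond of partner B shows a C2-C6 bond order of 1.42. C7-C2 stands at 44% of its change in bond order, and C3-C6 stands at 18% of its change in bond order. On average the two forming bonds stand at 31% of their change in bond order. The two forming bonds have a synchronicity of 0.58 at the transition state. Along the path C7-C2 changes before C3-C6, and the path has a single stage. As for the position of the saddle point on the path, the blind forecast that the transition state would be central does not hold: the transition state is early.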